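Notes to self on one fork in a cycloaddition. Start with the drawn partners, `CC[C:2]#[N+:6][O-:5]` and `C[C:3](C1CC1)=[CH2:4]`. In the first, C2 carries an ethyl group and is bonded to N6, and N6 carries O5. C2 and O5 are the two ends of that chain. In the second, C3 carries a methyl group and a cyclopropyl group, while C4 is a bare methylene end.

Two pairings are open, and the path names say where the substituted carbon C3 ends up. Substituted carbon at oxygen: `CC[C:2]#[N+:6][O-:5].C[C:3](C1CC1)=[CH2:4]>>CC[C:2]1=[N:6][O:5][C@@:3](C)(C2CC2)[CH2:4]1`. Here C2-C4 forms and O5-C3 forms. Substituted carbon at carbon: `CC[C:2]#[N+:6][O-:5].C[C:3](C1CC1)=[CH2:4]>>CC[C:2]1=[N:6][O:5][CH2:4][C@:3]1(C)C1CC1`. Here C2-C3 forms and O5-C4 forms. In both, C3-C4 drops to a single bond, C2-N6 drops from a triple to a double bond and a five-membered ring closes. In the product of the oxygen pairing, C3 sits next to O5 and C4 lies between C3 and C2. In the product of the carbon pairing, C3 sits next to C2 and C4 next to O5.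

From these structures the forecaster reasoned that the ethyl group on C2 would run into the methyl and cyclopropyl groups if C2 bonded to C3. The forecaster judged that this contact would cost real energy. It reasoned that the small oxygen O5 would ease the contact at C3. The forecaster argued that C2 should prefer C4 since the largest frontier coefficient of the alkene would sit on that unsubstituted carbon. The forecaster expected that the substituted carbon at oxygen path would have the lower barrier. The forecaster guessed a definite size for the gap between the two barriers.

Unless something else is named, barriers are counted from the separated molecules and given in electronic energy, in the gas phase, at ωB97M-V/def2-TZVP//B3LYP-D3(BJ)/def2-SVP. The ordering of the two paths: the blind forecast that the substituted carbon at oxygen path would have the lower barrier holds: the barrier in electronic energy above the separated molecules at ωB97M-V/def2-TZVP//B3LYP-D3(BJ)/def2-SVP in the gas phase on the substituted carbon at oxygen path, 12.9 kcal/mol, is lower than that on the substituted carbon at carbon path, 17.3 kcal/mol. The blind forecast of 4.0 kcal/mol for the gap by which the substituted carbon at oxygen path would lie below the other, both barriers taken in electronic energy above the separated molecules at ωB97M-V/def2-TZVP//B3LYP-D3(BJ)/def2-SVP in the gas phase, came out 0.4 kcal/mol too small, which counts as a hit.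

Now each saddle point on its own. At both, the reacting atoms form a ring of five atoms. By bond order is meant the Wiberg bond order in the IAO basis, by charge the IAO charge, at B3LYP-D3(BJ)/def2-SVP. Taking the oxygen pairing, C2-C4 has made 29% of its change in bond order at the transition state of the substituted carbon at oxygen path, and O5-C3 has made 19% of its change in bond order. Turning to the carbon pairing, C2-C3 has made 32% of its change in bond order at the transition state of the substituted carbon at carbon path, and O5-C4 has made 27% of its change in bond order. For the position along the path, the transition state is early in both paths.

Putting the two paths side by side, the substituted carbon at oxygen path is favoured over the substituted carbon at carbon path, of the paths computed. In energy terms, the barrier in electronic energy above the separated molecules at ωB97M-V/def2-TZVP//B3LYP-D3(BJ)/def2-SVP in the gas phase of the substituted carbon at oxygen path lies 4.4 kcal/mol below that of the substituted carbon at carbon path.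

Next, what the two saddle points look like atom by atom. At the carbon end of the chain, the charge on C2 at the transition state of the substituted carbon at carbon path, 0.03 e, and that at the transition state of the substituted carbon at oxygen path, 0.03 e, are about the same. At the oxygen end, the charge on O5 at the transition state of the substituted carbon at oxygen path, -0.36 e, is more negative than that at the transition state of the substituted carbon at carbon path, -0.32 e. The alkene carbons of the oxygen pairing carry a charge of -0.33 e on C4 at the transition state of the substituted carbon at oxygen path and a charge of 0.07 e on C3. Those of the carbon pairing carry a charge of -0.26 e on C4 at the transition state of the substituted carbon at carbon path and a charge of 0.00 e on C3.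

Now the two products, `CCC1=NO[C@@](C)(C2CC2)C1` and `CCC1=NOC[C@]1(C)C1CC1`: the reaction energy in electronic energy between the separate, relaxed molecules of the two sides at ωB97M-V/def2-TZVP//B3LYP-D3(BJ)/def2-SVP in the gas phase on the substituted carbon at oxygen path, -52.5 kcal/mol, is lower than that on the substituted carbon at carbon path, -46.6 kcal/mol. The same pair of saddle points also has a second set of barriers: the barrier in electronic energy above the separated molecules at B3LYP-D3(BJ)/def2-SVP in the gas phase on the substituted carbon at oxygen path, 8.1 kcal/mol, is lower than that on the substituted carbon at carbon path, 12.7 kcal/mol.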